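In `O=[C:6]=[CH:8]F.C[C:5]1=[CH:3]C1>>C[C@:5]12C[C@H:3]1[C@H:8](F)[C:6]2=O`, C8-C3 forms, C6-C5 forms, C8-C6 drops to a single bond and C5-C3 drops to a single bond. The step drawn here, read from left to right, is a [2+2] cycloaddition of a ketene with an alkene to a cyclobutanone. The ketene is `O=[C:6]=[CH:8]F`. Its backbone runs from the oxygen through C6 to C8, with a double bond on each side of C6, and C6 carries nothing else. C8 carries one fluorine and one hydrogen. The alkene is `C[C:5]1=[CH:3]C1`, a cyclopropene with one methyl group. Its three-membered ring consists of C5, C3 and a methylene carbon that bears no label, and the double bond of the ring lies between C5 and C3. C5 carries the methyl group, C3 carries one hydrogen, and the methylene carbon is bonded to both of them. Neither molecule bears a charge as drawn, and the equation holds no third species. The new bonds pair the atoms in a definite way: C8-C3 joins the carbon bearing fluorine to the carbon bearing hydrogen, and C6-C5 joins the central ketene carbon to the carbon bearing the methyl group. The carbon-oxygen double bond at C6 is drawn on both sides of the arrow, and the two ring bonds to the methylene carbon are drawn on both sides as well. The product `C[C@:5]12C[C@H:3]1[C@H:8](F)[C:6]2=O` holds a new four-membered ring of C5, C3, C8 and C6, fused to the three-membered ring through the C5-C3 bond, with five ring carbons in all. In it C6 is a ring carbonyl carbon, C8 bears fluorine and hydrogen, C3 bears hydrogen, and C5 bears the methyl group; C5, C3 and C8 are drawn with a defined configuration. B3LYP-D3(BJ)/def2-SVP for energies, geometries and harmonic frequencies alike, ideal gases at 298.15 K and 1 atm each; in this class two molecules meet at the saddle point, and barriers count from the separated molecules. The Gibbs free energy of activation is the electronic barrier plus the changes in zero-point energy and thermal enthalpy, plus the entropy term, which is minus the temperature times the change in entropy. In electronic energy 2.9 kcal/mol, in free energy 17.2 kcal/mol: this reaction's correction comes to +14.3 kcal/mol. The entropy term alone comes to +13.8 kcal/mol: at the saddle point two molecules move as one unit, and free motion has turned into vibration. 86 reactions of the class are counted: their median correction is +14.1 kcal/mol, and four of five run from +12.9 kcal/mol to +14.9 kcal/mol; here it lies inside that range. What to try on a further reaction of the class: add 14.1 kcal/mol, allow a margin of 1.2 kcal/mol; at least four cases in five stayed inside that. For this reaction the sum is 17.0 kcal/mol, the computed barrier 17.2 kcal/mol: a gap of 0.2 kcal/mol, inside the margin.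

How often such an estimate holds was counted on some computed cases of the class; for further cases it may hold less often.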